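In `C[C:1]1=[CH:6][CH:4]=[C:3](c2ccco2)[CH2:7][CH2:10]1.Cl[C:11]#[CH:9]>>C[c:1]1[cH:6][cH:4][c:3](-c2ccco2)[cH:7][cH:10]1.Cl[CH:11]=[CH2:9]`, the bonds H7-C9 and H10-C11 have to be made and the bonds H7-C7 and C10-H10 broken. As drawn, from left to right, this step is a transfer of two hydrogens from a cyclohexadiene to an alkyne, drawn as one step. The cyclohexadiene `C[C:1]1=[CH:6][CH:4]=[C:3](c2ccco2)[CH2:7][CH2:10]1` is a six-membered carbon ring with one double bond between C1 and C6 and another between C3 and C4, linked by the single bond C6-C4. C1 bears a methyl group and C3 a furan ring, attached through the furan carbon next to oxygen. The two remaining ring atoms, C7 and C10, are adjacent methylene carbons: C7 is bonded to C3 and holds H7, and C10 is bonded to C1 and holds H10. The alkyne `[CH:9]#[C:11]Cl` is chloroacetylene, with a triple bond between C11, which bears the chlorine, and C9, which bears a hydrogen. The two transferred hydrogens leave neighbouring ring atoms and arrive on the two alkyne carbons. New in `C[c:1]1[cH:6][cH:4][c:3](-c2ccco2)[cH:7][cH:10]1` is the benzene ring, with the methyl group and the furan ring para to each other across it. New in `[CH2:9]=[CH:11]Cl`, chloroethene, is the double bond C9-C11, with C11 now bearing the chlorine and the former H10, and C9 bearing the former H7 and its own hydrogen. Counted from the separated molecules: electronic energies, gas phase, geometries from B3LYP-D3(BJ)/def2-SVP throughout. Between M06-2X/def2-TZVP and ωB97M-V/def2-TZVP this step's barrier moves by -0.4 kcal/mol: from 33.7 kcal/mol to 33.3 kcal/mol. In its class 46 steps are computed alike, median move 0.0 kcal/mol; eight of ten moves range from -0.4 kcal/mol to +0.6 kcal/mol: this step lies at the lower edge of that span. At 0.0 kcal/mol the class's median move adds little, so the allowance matters most; on a next step computed alike the M06-2X/def2-TZVP barrier and the class's median together estimate the barrier that ωB97M-V/def2-TZVP would give, allowance 0.6 kcal/mol: for eight of ten or more of the counted steps the allowance was enough. Left as it stands, this step's 33.7 kcal/mol at M06-2X/def2-TZVP lies 0.4 kcal/mol from its barrier at ωB97M-V/def2-TZVP; the class's median added gives a sum of 33.7 kcal/mol, 0.4 kcal/mol away: within the allowance. This step belongs to the 46 steps counted.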